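In `CC[C:4](=[S:2])[O:1][c:5]1ccccc1>>CC[C:4]([S:2][c:5]1ccccc1)=[O:1]`, C4 carries an ethyl group, a double bond to S2 and a single bond to O1, and O1 carries a phenyl ring through the ring carbon C5. The step drawn here, read from left to right, is a 1,3 shift of an aryl group from oxygen to sulfur in O-aryl thiono compounds. The reactant, `CC[C:4](=[S:2])[O:1][c:5]1ccccc1`, is a thiono ester of propanoic acid and phenol, with no formal charge on any atom. Four atoms make up the reacting chain, in the order S2, C4, O1, C5 along the drawn bonds. S2 stands at the end of that chain, with C4 as its one neighbour and no other group on it. O1 has two neighbours, C4 and C5. C5 is one of the six carbons of the benzene ring, and the ring bears no substituent beyond O1, with a hydrogen on each of the other five carbons. The ethyl group joins C4 through its methylene carbon. At the ring carbon, C5-O1 breaks and C5-S2 forms in the same step. At C4, C4-S2 drops to a single bond and O1-C4 rises to a double bond. The product, `CC[C:4](=[O:1])[S:2][c:5]1ccccc1`, is a thioester: O1 is now a carbonyl oxygen on C4, and S2 bridges C4 and the phenyl ring. Both barriers count from the reactant at its lowest located minimum, at B3LYP-D3(BJ)/def2-SVP, with geometries and harmonic frequencies of that level, as an ideal gas at 298.15 K and 1 atm; in this class one molecule passes through the saddle point. To reach a free energy of activation the electronic barrier is corrected for zero-point energy, for thermal enthalpy and, through minus the temperature times its change, for entropy. This step's barrier goes from 42.1 kcal/mol in electronic energy to 41.6 kcal/mol in free energy: by -0.5 kcal/mol. Four in five corrections among 253 counted steps of this class fall between -1.8 kcal/mol and -0.4 kcal/mol; the median is -1.1 kcal/mol; the step told here lies inside that range. Taking 1.1 kcal/mol off the electronic barrier of each of these steps gave the one in free energy to within 0.7 kcal/mol in at least four cases in five: the margin to keep. For this step the median correction gives 41.0 kcal/mol, the computed barrier 41.6 kcal/mol: a gap of 0.6 kcal/mol, inside the margin.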